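Picture the forecaster with nothing but the two drawings in hand. Its first thought: the forecaster pictured one skeletal rearrangement, in which the methoxy oxygen should wander from one carbon to its neighbour while the nitrogen should close a three-membered ring.

Let us read the drawings ourselves. The reactant is `C[O:2][C@@:5](C)(O)/[C:4](N)=[N:3]/O` and the product is `C[O:2][C@@:4]1(N)[N:3](O)[C@:5]1(C)O`. O2 carries a methyl group and sits on C5, which also bears a methyl and a hydroxyl group. C4 bears the amino group and is drawn with a double bond to N3, and N3 carries a hydroxyl group. What has to change? C5-O2 breaks. C4-O2 forms. C5-N3 forms, and so a ring of three atoms closes, made of C4, N3 and C5. The four reacting atoms form a ring of four at the transition state.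

How high did the forecaster think the climb would be? The forecaster reasoned that the product gains nothing to pay for the change, so the driving force should be weak. It reasoned that the cost should come almost wholly from partly breaking a carbon-oxygen single bond while two other centres reorganise. The forecaster thought that the hydroxyl and methyl groups on C5 would make some positive character there tolerable. It thought that the amino group and the nitrogen lone pair would ease the arrival of the oxygen at C4 through a bridged arrangement. Even with that help, the forecaster expected a highly distorted transition state.

And the geometry? The forecaster expected the carbon-oxygen bond to be stretched past its usual length but not severed. It expected the new carbon-nitrogen bond to be about midway from its starting separation to a bond. With both changes midway, the forecaster concluded that the transition state should be central.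

Now to the calculation, geometry before energy. At the start the calculation gives C5-O2 at 1.43 Å at the reactant end of the path. At the saddle point it gives C5-N3 at 2.31 Å and C4-O2 at 1.70 Å and C5-O2 at 2.34 Å at the transition state. Where do the two new bonds end up? The calculation gives C5-N3 at 1.51 Å at the product end of the path and C4-O2 at 1.39 Å.

How far has each bond come at the top? A word on terms: by bond order is meant the Wiberg bond order in the IAO basis, by charge the IAO charge, at B3LYP-D3(BJ)/def2-SVP. By that count, C5-O2 stands at 92% of its change in bond order at the transition state, and C4-O2 stands at 52% of its change in bond order. For the ring closure, C5-N3 stands at 10% of its change in bond order. Over all of them, the three forming and breaking bonds have made 51% of their change in bond order on average.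

Now you need an energy, and a convention comes with it: energies are given in electronic energy at ωB97M-V/def2-TZVP//B3LYP-D3(BJ)/def2-SVP in the gas phase, unless something else is named, and a barrier is counted from the minimum at the reactant end of the path. The calculation gives a barrier of 59.2 kcal/mol in electronic energy above the minimum at the reactant end of the path at ωB97M-V/def2-TZVP//B3LYP-D3(BJ)/def2-SVP in the gas phase. For the whole step it gives a reaction energy of 30.4 kcal/mol in electronic energy between the minima at the two ends of the path at ωB97M-V/def2-TZVP//B3LYP-D3(BJ)/def2-SVP in the gas phase.

Let us go through the items one at a time. On the barrier: the blind forecast of 62.0 kcal/mol for the barrier in electronic energy above the minimum at the reactant end of the path at ωB97M-V/def2-TZVP//B3LYP-D3(BJ)/def2-SVP in the gas phase came out 2.8 kcal/mol too high. On the place of the transition state along the path: the blind forecast that the transition state would be central holds: the transition state is central. On the ring-closing bond: the blind forecast of 1.92 Å for C5-N3 at the transition state came out 0.39 Å too short. On the breaking bond: the forecast of 2.05 Å for C5-O2 came out 0.29 Å too short.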